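In the reaction as drawn, `CN(C)C(=O)c1cccc(-[n:7]2[n:5][n:8][c:4](C)[n:1]2)c1>>CN(C)C(=O)c1cccc([N-:7][N+:1]#[C:4]C)c1.[N:8]#[N:5]`, a methyl group sits on the ring carbon C4 and a benzene ring on the ring nitrogen N7, and that benzene ring carries a dimethylamide group meta to N7. The step drawn here, read from left to right, is a loss of dinitrogen from a 2,5-disubstituted tetrazole to a nitrile imine. The reactant holds a five-membered ring of four nitrogens and one carbon, and it carries no formal charge as drawn. Going round the ring from the substituted nitrogen, N7 is bonded to N5, N5 to N8, N8 to C4, C4 to N1, and N1 back to N7. The two substituted ring atoms, N7 and C4, have N1 alone between them on one side and the pair N5 and N8 on the other. None of N1, N5 and N8 bears a substituent. Two bonds break, C4-N8 and N7-N5, and these are the two ring bonds that tie the pair N5 and N8 to the remaining ring atoms. No bond forms between atoms that are unbonded in the reactant. The pair leaves as dinitrogen, `[N:8]#[N:5]`, with N5-N8 drawn as a triple bond. The other product, `C[C:4]#[N+:1][N-:7]c1cccc(C(=O)N(C)C)c1`, is an open chain in which C4-N1 is drawn as a triple bond. In it, C4 bears the methyl group, N1 bears a formal positive charge and stays bonded to N7, and N7 bears a formal negative charge and the benzene ring. The dimethylamide group is drawn alike on both sides of the reaction. Both barriers are electronic energies in the gas phase, counted from the reactant at its lowest located minimum, on geometries from B3LYP-D3(BJ)/def2-SVP. -3.4 kcal/mol: by so much this step's barrier moves from B3LYP-D3(BJ)/def2-SVP, 38.9 kcal/mol, to B3LYP-D3(BJ)/def2-TZVP, 35.5 kcal/mol. In its class, 171 steps computed alike, the same change comes to -3.5 kcal/mol in the median and to between -3.8 kcal/mol and -3.1 kcal/mol in eight of ten: this step lies inside that span. The barrier at B3LYP-D3(BJ)/def2-SVP with the class's median added came within 0.4 kcal/mol of the barrier at B3LYP-D3(BJ)/def2-TZVP in eight of ten or more of these steps: allow for as much on a next step of the class. For this step too the sum came within the allowance: 35.4 kcal/mol, 0.1 kcal/mol from its barrier at B3LYP-D3(BJ)/def2-TZVP; without the median added the miss is 3.4 kcal/mol; this step is one of the 171 steps counted.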